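Both paths start from the same two molecules, the azide `C[N:3]=[N+:9]=[N-:4]` and the alkyne `COC(=O)C[C:2]#[CH:7]`. In the azide the methyl group is bonded to N3, N9 stands in the middle of the chain and N4 is the terminal nitrogen. In the alkyne, C2 carries the methylene group with the methyl ester, and C7 carries a hydrogen. Whichever way the two molecules meet, N3 and N4 each take a bond to one alkyne carbon, and a five-membered ring closes. N3-N9, N9-N4 and C7-C2 all stay in that ring.

Where, then, is the fork? It lies in which nitrogen meets which carbon. On the substituted carbon at terminal nitrogen path, drawn as `C[N:3]=[N+:9]=[N-:4].COC(=O)C[C:2]#[CH:7]>>COC(=O)C[c:2]1[n:4][n:9][n:3](C)[cH:7]1`, N3-C7 and N4-C2 form, and the product is `COC(=O)Cc1cn(C)nn1`. On the substituted carbon at substituted nitrogen path, drawn as `C[N:3]=[N+:9]=[N-:4].COC(=O)C[C:2]#[CH:7]>>COC(=O)C[c:2]1[n:3](C)[n:9][n:4][cH:7]1`, N3-C2 and N4-C7 form, and the product is `COC(=O)Cc1cnnn1C`.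

One convention comes ahead of the open questions: bond orders are Wiberg bond orders in the IAO basis, at B3LYP-D3(BJ)/def2-SVP. How far have the new bonds come at each transition state? Does one new bond run ahead of its partner on either path? How high is each barrier?

Take the substituted carbon at terminal nitrogen path. At its transition state the reacting atoms form a ring of five atoms. Here, N3-C7 has covered 22% of the way to its product bond order at the transition state of the substituted carbon at terminal nitrogen path, and N4-C2 has covered 21% of the way to its product bond order. Does one of the pair run in front? At the transition state of the substituted carbon at terminal nitrogen path, N3-C7 and N4-C2 are about equally far along.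

The substituted carbon at substituted nitrogen path also has a ring of five reacting atoms at its transition state. Here, N3-C2 has covered 21% of the way to its product bond order at the transition state of the substituted carbon at substituted nitrogen path, and N4-C7 has covered 24% of the way to its product bond order. Does one of this pair run in front? At the transition state of the substituted carbon at substituted nitrogen path, N4-C7 and N3-C2 are about equally far along.

How high are the two barriers? A convention comes in here as well: unless the sentence names something else, read every energy as electronic energy at ωB97M-V/def2-TZVP on geometries from B3LYP-D3(BJ)/def2-SVP in the gas phase and every barrier as measured from the separated molecules. Set side by side, from the substituted carbon at substituted nitrogen path to the substituted carbon at terminal nitrogen path the barrier in electronic energy above the separated molecules at ωB97M-V/def2-TZVP//B3LYP-D3(BJ)/def2-SVP in the gas phase goes up by 1.8 kcal/mol, from 17.7 kcal/mol to 19.5 kcal/mol. On these barriers, the substituted carbon at substituted nitrogen path is favoured over the substituted carbon at terminal nitrogen path, of the paths computed.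

What do the two products give? The ring closure to `COC(=O)Cc1cn(C)nn1` comes with a reaction energy on the substituted carbon at terminal nitrogen path of -78.4 kcal/mol in electronic energy between the separate, relaxed molecules of the two sides at ωB97M-V/def2-TZVP//B3LYP-D3(BJ)/def2-SVP in the gas phase. The ring closure to `COC(=O)Cc1cnnn1C` comes with a reaction energy on the substituted carbon at substituted nitrogen path of -77.4 kcal/mol in electronic energy between the separate, relaxed molecules of the two sides at ωB97M-V/def2-TZVP//B3LYP-D3(BJ)/def2-SVP in the gas phase.

Do the two transition states differ in how their bonds are made? The two paths are about the same in the mean share of their change in bond order that the two forming bonds have made and the synchronicity, all at the transition state.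

Where on the way to the ring do they stand? In the calculation, the transition state is early in both paths.

What do the energies from the geometry optimisation itself give for these two transition states? Here the barrier in electronic energy above the separated molecules at B3LYP-D3(BJ)/def2-SVP in the gas phase on the substituted carbon at substituted nitrogen path, 11.3 kcal/mol, is lower than that on the substituted carbon at terminal nitrogen path, 14.2 kcal/mol.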